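Student: If somebody sees only the drawn structures of this cycloaddition, how close can that person come to the barrier and to the geometry of the saddle point?

Let us begin with what the forecaster could see. It had the two reactants, `[CH2:3]=[N+:4]=[N-:1]` and `CC(C)(C)/[CH:9]=[CH:8]/[N+](=O)[O-]`, the product `CC(C)(C)[C@@H:9]1[N:1]=[N:4][CH2:3][C@H:8]1[N+](=O)[O-]`, the list of bonds that change, and the method to be used. It saw no energy, no distance and no bond order. For our names, partner A is `[CH2:3]=[N+:4]=[N-:1]`, which bears N1, C3 and N4, and partner B is `CC(C)(C)/[CH:9]=[CH:8]/[N+](=O)[O-]`, which bears C8 and C9. In the drawing, C8 carries the nitro group and C9 carries the tert-butyl group. C3-C8 forms and N1-C9 forms, so a ring closes, and the reacting atoms make a ring of five at the saddle point.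

Now its reasoning. The forecaster thought that the carbon end of the dipole would pair best with the alkene carbon remote from the nitro group. The forecaster judged that the path in question joins the ends the other way round, and it reasoned that this should cost something in the barrier. The forecaster argued that the nitro group would still keep the climb within reach, and it expected an added entropic price for bringing two molecules into one. For the geometry, the forecaster expected the carbon-carbon contact to be the tighter one, and it thought that the nitrogen-carbon contact would stay clearly longer because of the mismatched polarity and the tert-butyl group next to it. With the unfavourable orientation in mind, the forecaster guessed a central transition state.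

We turn to the computed saddle point and start with its geometry. The optimised structure has a C3-C8 distance of 2.23 Å at the transition state. The forecast of 2.20 Å for C3-C8 is 0.03 Å shorter than the calculated value and counts as a hit. Across the ring, the other new contact appears as an N1-C9 distance of 2.22 Å. On that distance, the forecast of 2.60 Å for N1-C9 is 0.38 Å longer than the calculated value. For scale, the finished ring shows a C3-C8 distance of 1.53 Å at the product end of the path and an N1-C9 distance of 1.48 Å.

Distances are one measure of how far the bonds have come, and bond orders are another. A word on definitions: the charges are IAO charges and the bond orders are of Wiberg's kind, in the IAO basis, at B3LYP-D3(BJ)/def2-SVP. By that measure, the bond order of C3-C8 at the transition state, 0.34, and that of N1-C9, 0.33, are about the same. Set against the whole change from reactants to product, the two forming bonds have made 34% of their change in bond order on average at the transition state. As to the place of the saddle point on the path, the blind forecast that the transition state would be central does not hold: this is an early transition state.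

What remains is the height. The convention comes once: unless something else is named, an energy here is a free energy (harmonic, 1 M) at ωB97M-V/def2-TZVP on geometries from B3LYP-D3(BJ)/def2-SVP in the gas phase, and a barrier is counted from the separated molecules. The calculation arrives at a barrier in free energy (harmonic, 1 M) above the separated molecules at ωB97M-V/def2-TZVP//B3LYP-D3(BJ)/def2-SVP in the gas phase that comes to 25.3 kcal/mol. The blind forecast of 24.0 kcal/mol for the barrier in free energy (harmonic, 1 M) above the separated molecules at ωB97M-V/def2-TZVP//B3LYP-D3(BJ)/def2-SVP in the gas phase lies 1.3 kcal/mol under the calculated value and counts as a hit.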